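`CC[C:1]#[N+:3][N-:9]C.CO[C:5](C)=[CH2:7]`

Two molecules, two ways to join them, and one thing a chemist asks of the drawing: where does C5 end up? On one side stands the chain `CC[C:1]#[N+:3][N-:9]C`. An ethyl group is on C1, C1 is triple-bonded to N3, and N3 is joined to N9, which carries a methyl group. As drawn, N3 has the plus charge and N9 the minus charge. On the other side stands the alkene `CO[C:5](C)=[CH2:7]`. C5 holds a methoxy group and a methyl group, and C7 is a plain methylene end.

C1 and N9 each need a carbon of the alkene, and there are exactly two ways to pair them up. The substituted carbon at nitrogen path, drawn as `CC[C:1]#[N+:3][N-:9]C.CO[C:5](C)=[CH2:7]>>CC[C:1]1=[N:3][N:9](C)[C@:5](C)(OC)[CH2:7]1`, makes C1-C7 and N9-C5. Its product is `CC[C:1]1=[N:3][N:9](C)[C@:5](C)(OC)[CH2:7]1`, in which C5 is bonded to N9, C7, the methoxy oxygen and its methyl group. The substituted carbon at carbon path, drawn as `CC[C:1]#[N+:3][N-:9]C.CO[C:5](C)=[CH2:7]>>CC[C:1]1=[N:3][N:9](C)[CH2:7][C@:5]1(C)OC`, makes C1-C5 and N9-C7. Its product is `CC[C:1]1=[N:3][N:9](C)[CH2:7][C@:5]1(C)OC`, in which C5 is bonded to C1, C7, the methoxy oxygen and its methyl group, and C7 now stands between N9 and C5.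

Either way two bonds form, and C1, N3, N9, C5 and C7 close a five-membered ring. C5-C7 drops to a single bond in both paths. C1-N3, drawn triple in the chain, is drawn double in both products. The ethyl group and the methoxy group are carried along untouched. The two products are isomers that differ in the placement of C5 and C7 within the ring.

Three questions are open. What does each transition state look like? How high is each barrier? And what does each product come to, measured against the starting pair?

Start with the pairing that puts C5 on nitrogen. The reacting atoms form a ring of five atoms at the saddle point, and the optimised structure shows C1-C7 at 2.32 Å and N9-C5 at 2.46 Å at the transition state of the substituted carbon at nitrogen path. Distances alone give only part of the picture, and bond orders add the rest. The bond orders are of Wiberg's kind, in the IAO basis, at B3LYP-D3(BJ)/def2-SVP. C1-C7 stands at 26% of its change in bond order at the transition state of the substituted carbon at nitrogen path, and N9-C5 stands at 18% of its change in bond order.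

Now the pairing that puts C5 on C1. Here too five reacting atoms make up the ring, and the calculation has C1-C5 at 2.26 Å and N9-C7 at 2.37 Å at the transition state of the substituted carbon at carbon path. The bond orders come next. C1-C5 stands at 29% of its change in bond order, and N9-C7 stands at 26% of its change in bond order. As for where the two saddle points stand on the way from starting pair to product, the transition state is early in both paths.

That leaves the heights of these two structures. The setting, unless another is named: electronic energy, ωB97M-V/def2-TZVP//B3LYP-D3(BJ)/def2-SVP, the gas phase, with a barrier measured from the separated molecules. Both paths start from the same two molecules, and each has its own barrier. From the substituted carbon at carbon path to the substituted carbon at nitrogen path the barrier in electronic energy above the separated molecules at ωB97M-V/def2-TZVP//B3LYP-D3(BJ)/def2-SVP in the gas phase goes down by 2.4 kcal/mol, from 11.5 kcal/mol to 9.1 kcal/mol. For the fork set out at the start, the substituted carbon at nitrogen path is favoured over the substituted carbon at carbon path, of the paths computed.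

Next come the products themselves. In one ring N9 carries the substituted carbon, and in the other C1 does. The reaction energy in electronic energy between the separate, relaxed molecules of the two sides at ωB97M-V/def2-TZVP//B3LYP-D3(BJ)/def2-SVP in the gas phase on the substituted carbon at carbon path, -65.3 kcal/mol, is higher than that on the substituted carbon at nitrogen path, -69.8 kcal/mol.

A careful reader also wants to see the barriers from the method that supplied the geometries, and can set that pair beside the pair given above. The barrier in electronic energy above the separated molecules at B3LYP-D3(BJ)/def2-SVP in the gas phase on the substituted carbon at nitrogen path, 4.7 kcal/mol, is lower than that on the substituted carbon at carbon path, 7.2 kcal/mol.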